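`Cl/[CH:4]=[CH:3]\[CH:7]=[CH2:9].COC(=O)[C:6](F)=[CH2:2]`

The bonds change within a ring of six atoms at the saddle point: C9, C7, C3 and C4 of the diene `C=C/C=C\Cl`, held s-cis, and C2 and C6 of the alkene `C=C(F)C(=O)OC`, in the endo arrangement. The whole step reads `Cl/[CH:4]=[CH:3]\[CH:7]=[CH2:9].COC(=O)[C:6](F)=[CH2:2]>>COC(=O)[C@@:6]1(F)[CH2:9][CH:7]=[CH:3][C@H:4](Cl)[CH2:2]1`. C4 bears the chlorine atom; C6 bears the fluorine atom and the ester group. C9 and C2 are the two methylene ends. C9-C6 forms and C4-C2 forms. C9-C7 drops to a single bond, C3-C4 drops to a single bond, and C6-C2 drops to a single bond, while C7-C3 rises to a double bond. The product `COC(=O)[C@@]1(F)CC=C[C@H](Cl)C1` is a cyclohexene with the chlorine on one ring carbon and the fluorine and the ester group on another.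

The saddle point and the minima on both sides were optimised at B3LYP-D3(BJ)/def2-SVP; every other level enters as a single point on those structures. How high is the barrier of this step, and how does the number differ when the level is exchanged? For the energies that answer this, the level is B3LYP-D3(BJ)/def2-SVP in the gas phase and the energies are given in electronic energy, unless something else is named; a barrier is counted from the separated molecules.

The shifts come before the barriers themselves. With the basis set exchanged, going from B3LYP-D3(BJ)/def2-SVP to B3LYP-D3(BJ)/6-31G(d)//B3LYP-D3(BJ)/def2-SVP, in electronic energy in the gas phase, moves the barrier, counted from the separated molecules, by 0.4 kcal/mol, which counts as about the same. With the other functional in place, going from B3LYP-D3(BJ)/def2-SVP to ωB97X-D/def2-SVP//B3LYP-D3(BJ)/def2-SVP, in electronic energy in the gas phase, raises the barrier, counted from the separated molecules, by 5.3 kcal/mol.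

The barriers stand in the same order of levels. At the geometry's own level the calculation finds a barrier in electronic energy above the separated molecules at B3LYP-D3(BJ)/def2-SVP in the gas phase that comes to 17.1 kcal/mol. The second level yields a barrier in electronic energy above the separated molecules at B3LYP-D3(BJ)/6-31G(d)//B3LYP-D3(BJ)/def2-SVP in the gas phase that comes to 17.4 kcal/mol. The third level yields a barrier in electronic energy above the separated molecules at ωB97X-D/def2-SVP//B3LYP-D3(BJ)/def2-SVP in the gas phase that comes to 22.4 kcal/mol.

What does each of the three levels say of the reaction energy? The optimisation level has a -46.7 kcal/mol reaction energy in electronic energy between the separate, relaxed molecules of the two sides at B3LYP-D3(BJ)/def2-SVP in the gas phase. Next comes a -47.4 kcal/mol reaction energy in electronic energy between the separate, relaxed molecules of the two sides at B3LYP-D3(BJ)/6-31G(d)//B3LYP-D3(BJ)/def2-SVP in the gas phase. The remaining single point has a -53.5 kcal/mol reaction energy in electronic energy between the separate, relaxed molecules of the two sides at ωB97X-D/def2-SVP//B3LYP-D3(BJ)/def2-SVP in the gas phase.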